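How do I read the two sides of this step, `N#Cc1cccc([C:7]#[N+:3][O-:9])c1.C[C:2]1=[CH:1]C1>>C[C@@:2]12C[C@@H:1]1[C:7](c1cccc(C#N)c1)=[N:3][O:9]2`, bond by bond?

The ring in which the bonds change holds five atoms: C7, N3, O9, C2 and C1. As drawn, from left to right, this step is a 1,3-dipolar cycloaddition of a nitrile oxide to an alkene.

Take the left side one molecule at a time. The first reactant, `N#Cc1cccc([C:7]#[N+:3][O-:9])c1`, is a benzene ring with two groups in a meta relation: a cyano group and the nitrile oxide group, whose carbon C7 is attached to the benzene ring. In that group C7 is triply bonded to N3, N3 carries a formal positive charge, and O9 carries a formal negative charge. The second reactant, `C[C:2]1=[CH:1]C1`, is a three-membered carbon ring with a double bond between C1 and C2 and a methylene carbon as its third member. A methyl group stands on C2, and C1 carries a hydrogen.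

The right side holds one molecule, `C[C@@:2]12C[C@@H:1]1[C:7](c1cccc(C#N)c1)=[N:3][O:9]2`. Two bonds form: C7-C1 joins the carbon of the nitrile oxide group to the alkene carbon that bears hydrogen, and O9-C2 joins the oxygen to the alkene carbon that bears the methyl group. C1-C2 drops to a single bond. C7-N3 is drawn as a double bond in the product, and N3 and O9 carry no formal charge there. The five-membered ring and the three-membered ring share the bond between C1 and C2, and both of these atoms are drawn as stereocentres.

A single level serves throughout, B3LYP-D3(BJ)/def2-SVP in the gas phase, for geometries and harmonic frequencies too; for both reaction energies the reactant side's energy is taken off the product side's: a difference between the separate, relaxed molecules of the two sides; throughout this class two molecules become one; 298.15 K, every species an ideal gas at 1 atm. In electronic energy the reaction energy is -70.2 kcal/mol, in free energy -51.4 kcal/mol: this step's correction comes to +18.8 kcal/mol. The entropy term alone comes to +15.7 kcal/mol: the product is one molecule where two moved and turned freely, and that motion is now vibration; the remaining +3.1 kcal/mol of the correction comes from zero-point energy and thermal enthalpy. Class aside, over 22,021 computed steps in which two molecules become one, none larger than 28 non-hydrogen atoms, the median of the corrections is +18.1 kcal/mol and four in five fall between +16.1 kcal/mol and +19.7 kcal/mol; without a class to go by, the estimate is the electronic reaction energy plus 18.1 kcal/mol, give or take 2.0 kcal/mol. That count is mostly of cycloadditions, though, and a whole class of any kind can lie outside its margin, often at about 15 kcal/mol. In this class by itself 1,539 steps are counted: a median correction of +17.3 kcal/mol, with four in five from +15.4 kcal/mol to +18.5 kcal/mol; this step lies over that range. On a further step of the class the estimate of the reaction energy in free energy is its electronic reaction energy plus 17.3 kcal/mol, give or take 1.9 kcal/mol (how far that range reaches from its median); both margins are on the correction between the two kinds of energy, neither on the level's own error. The coarser rule, worked on this step, gives -52.1 kcal/mol where the calculation has -51.4 kcal/mol: 0.7 kcal/mol apart, inside the coarser rule's margin of 2.0 kcal/mol. By the class's rule the estimate is -70.2 kcal/mol plus 17.3 kcal/mol, or -52.9 kcal/mol: a gap of 1.5 kcal/mol to the computed -51.4 kcal/mol, inside that rule's margin of 1.9 kcal/mol; here the coarser rule comes nearer; a step beyond the end of the class's range that lies nearer the median can still lie inside the class's margin, which is that range's longer side. On the same geometries the more reliable ωB97M-V/def2-TZVP gives this step an electronic reaction energy of -77.2 kcal/mol.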